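The forecaster thought at once of a strongly nucleophilic carbon at the end of a linear dipole. The step as drawn is `C[C:9]#[N+:1][CH2-:6].CCOC(=O)[CH:4]=[C:3](C)C>>CCOC(=O)[C@@H:4]1[CH2:6][N:1]=[C:9](C)[C:3]1(C)C`. As drawn, from left to right, this step is a 1,3-dipolar cycloaddition of a nitrile ylide to an alkene. Here partner A is `[CH2-:6][N+:1]#[C:9]C`, which bears N1, C6 and C9, and partner B is `CCOC(=O)[CH:4]=[C:3](C)C`, which bears C3 and C4.

Reading the drawing from left to right, partner A has a formal negative charge on C6 and a formal positive charge on N1. N1 is triply bonded to C9, and C9 carries a methyl group. In partner B, C3 and C4 are joined by a double bond. C4 carries the ethyl ester group and one hydrogen, while C3 carries two methyl groups. Two bonds form, C9-C3 and C6-C4, so a ring closes. C3-C4 drops to a single bond. The carbon-nitrogen triple bond of partner A appears as a double bond in the product. The product is a five-membered ring that holds one nitrogen. Its ester group stays on C4, its two methyl groups stay on C3, and the methyl group stays on C9.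

The forecaster pictured the highest occupied orbital of the dipole concentrated on C6, which is probably a mistake, as in a simple nitrile ylide that orbital is usually largest on the nitrile carbon, here C9. It mistakenly pictured the lowest empty orbital of the double bond pulled toward the ester, when that orbital is in fact largest on the far carbon, C3. The forecaster reasoned that C6 was the most nucleophilic atom, probably wrongly as C9 is the likelier one, and that C4 was the more open alkene carbon. It expected C6-C4 to be the shorter of the two new bonds at the transition state. The forecaster thought that C9-C3 should stay clearly longer, because C9 with its methyl group would have to approach a carbon with two methyl groups. Having taken C6 for the nucleophilic end, the forecaster judged that this pairing would be electronically less ideal. It reasoned that the ester should polarise the double bond so that C3 would prefer the nucleophilic end. It argued that this supposed mismatch and the two methyl groups on C3 should both push the barrier up. The forecaster assumed a dipole reactive enough to keep the transition state early. It expected the ring to be nowhere near closed at that point. From these opposing pulls it guessed one figure for the barrier above the complex of the two partners.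

Now to the calculation. The path has a single stage. Its transition state is s-cis, with the oxygen of the non-reacting carbonyl group on C4 on the same side of its bond to C4 as the double bond C3-C4.

The optimised structure has C9-C3 measuring 2.30 Å at the transition state. The forecast of 2.55 Å for C9-C3 proved 0.25 Å too long. The second new bond appears with C6-C4 measuring 2.68 Å. The forecast of 2.20 Å for C6-C4 proved 0.48 Å too short. The finished ring holds C9-C3 measuring 1.54 Å at the product end of the path and C6-C4 measuring 1.55 Å.

Bond orders come next, and the charges are IAO charges and the bond orders are of Wiberg's kind, in the IAO basis, at B3LYP-D3(BJ)/def2-SVP. The new bonds start out with a bond order of 0.27 for C9-C3 at the transition state and a bond order of 0.15 for C6-C4. The bonds already present in the partners come with a bond order of 1.53 for C3-C4 and a bond order of 1.50 for C6-N1. C9-C3 has covered 28% of the way to its product bond order, and C6-C4 has covered 16% of the way to its product bond order. On average the two forming bonds stand at 22% of their change in bond order, with a synchronicity of 0.73 at the transition state. The blind forecast that the transition state would be early holds: this is an early transition state.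

The charges on the four carbons can be read in pairs. Partner A has -0.08 e on C9 at the reactant end of the path and 0.07 e on C9 at the transition state. Its other reacting carbon has -0.28 e on C6 at the reactant end of the path and -0.23 e on C6 at the transition state. Partner B has 0.11 e on C3 at the reactant end of the path and 0.07 e on C3 at the transition state. Its second alkene carbon has -0.24 e on C4 at the reactant end of the path and -0.27 e on C4 at the transition state.

That leaves the energies, beginning with the price of bending each partner into its saddle-point shape. Throughout, unless the sentence names something else, read every energy as electronic energy at ωB97M-V/def2-TZVP on geometries from B3LYP-D3(BJ)/def2-SVP in the gas phase and every barrier as measured from the complex of the two partners. The electronic distortion energy of partner B at B3LYP-D3(BJ)/def2-SVP in the gas phase, 6.5 kcal/mol, is smaller than that of partner A, 8.0 kcal/mol. Against that cost stands an electronic interaction energy of -14.4 kcal/mol between the two distorted partners at the transition state at B3LYP-D3(BJ)/def2-SVP in the gas phase. The whole step, from one end to the other, comes with a reaction energy that comes to -69.6 kcal/mol in electronic energy between the minima at the two ends of the path at ωB97M-V/def2-TZVP//B3LYP-D3(BJ)/def2-SVP in the gas phase. For the climb to the saddle point, the calculation gives a barrier that comes to 7.8 kcal/mol in electronic energy above the complex of the two partners at ωB97M-V/def2-TZVP//B3LYP-D3(BJ)/def2-SVP in the gas phase. The blind forecast of 12.0 kcal/mol for the barrier in electronic energy above the complex of the two partners at ωB97M-V/def2-TZVP//B3LYP-D3(BJ)/def2-SVP in the gas phase proved 4.2 kcal/mol too high.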